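Start with the groups on the reacting carbons. One partner has a carbon that bears a methyl ester and a cyano group and is doubly bonded to a diazo unit; the other is a vinyl group with a methylseleno group on one of its two carbons. Here is the reaction as drawn: `COC(=O)[C:6](C#N)=[N+:5]=[N-:9].C[Se][CH:1]=[CH2:2]>>COC(=O)[C@@:6]1(C#N)[N:5]=[N:9][CH2:2][C@H:1]1[Se]C`.

What do you read at the diazo end? C6 carries the ester and the cyano group and has no hydrogen. It is joined to N5, which bears the formal positive charge, and N5 is joined to the terminal N9, which bears the formal negative charge. And the alkene? C1 carries the selenium and one hydrogen, and C2 is the unsubstituted methylene end.

Now follow the labels across the arrow. Which atoms find new partners? You can see that C6-C1 and N9-C2 form in the same step. Count the atoms in the product: C6, N5, N9, C2 and C1 make a ring of five, three from the diazo unit and two from the vinyl group. What becomes of the multiple bonds? C6-N5 drops to a single bond, and C1-C2 drops to a single bond as well. The formal charges of the diazo unit are gone from the product as drawn. Does anything leave? No hydrogen moves and no atom is lost: every atom of both partners stands in the product. Where do the substituents end up? C6 keeps the ester and the cyano group, C1 keeps the methylseleno group, and these two ring carbons are neighbours, while C2 is a ring methylene bonded to N9. And the saddle point itself? There the calculation has the ester carbonyl s-cis to the C6-N5 bond, with the reacting atoms in a ring of five atoms.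

No structure was relaxed in a solvent: each number there rests on single points at the gas-phase geometries and is set against the gas phase; energies are electronic, at B3LYP-D3(BJ)/def2-SVP, the barrier counted from the complex of the two partners; 0.5 kcal/mol or less counts as about the same. The calculation gives this step a barrier of 23.3 kcal/mol in the gas phase. The conductor-like model lowers the barrier by 0.3 kcal/mol in acetonitrile and lowers it by 0.1 kcal/mol in toluene: both count as about the same as in the gas phase. SMD lowers the barrier by 1.2 kcal/mol in acetonitrile and lowers it by 0.6 kcal/mol in toluene. The two continuum models part most for acetonitrile: SMD gives a barrier 0.9 kcal/mol lower than the conductor-like model. By charge is meant the IAO charge. The labelled atoms are C6, N5 and N9 of the diazo unit and C1 and C2 of the vinyl group: C6-C1 and N9-C2 form, C6-N5 and C1-C2 drop to single bonds, and N5-N9 is drawn double on both sides of the arrow. The labelled atoms bear 0.27 e less charge, whatever its sign, at the transition state than at the reactant end of the path. Take 100 steps computed alike whose labelled atoms bear over 0.10 e less charge, signs aside, at the transition state: acetonitrile in the conductor-like model lowers the barrier in 31 of them, leaves it about the same in 36 and raises it in 33; this step is among the 36 with about the same barrier; in SMD acetonitrile lowers this step's barrier.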